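`C1CC(/[C:8](=[O+:2]/[O-:5])[CH:6]2CCC2)C1`

H6-O5 has to form and H6-C6 has to break: that much the drawing demands of H6, and a sceptic begins by checking even that. Here is the reaction as drawn, with labels on the reacting atoms: `C1CC(/[C:8](=[O+:2]/[O-:5])[CH:6]2CCC2)C1>>C1CC([C:8]([O:2][OH:5])=[C:6]2CCC2)C1`. As drawn, from left to right, this step is a 1,4-shift of a hydrogen from the syn alkyl group of a carbonyl oxide to its end oxygen.

Check the left side atom by atom. C8 carries a double bond to O2, O2 bears the formal plus charge, and O5, joined to O2, bears the formal minus charge. C8 is also joined to C6 and to a carbon of a separate ring. C6 holds H6. Two four-membered carbon rings are drawn in the reactant, and the product has both of them.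

Now read the right side with the same suspicion. The former H6 sits on O5, and O2 and O5 carry no formal charge. C6-C8 rises to a double bond. C8-O2 drops to a single bond. The chain C6, C8, O2, O5 is the same chain on both sides, with H6 drawn at one end of it on the left and at the other end on the right.

A drawing is no evidence for the cost of that move, or for where on the way the atoms stand at its summit. So numbers are needed, and their terms come ahead of them. The setting, unless another is named: electronic energy, B3LYP-D3(BJ)/def2-SVP, the gas phase, with a barrier measured from the minimum at the reactant end of the path. The charges are IAO charges and the bond orders are of Wiberg's kind, in the IAO basis.

Begin with H6 itself. Where does it stand between C6 and O5? Along the computed path, 3% into the stretch of the path in which the bonds change, the electronic energy at B3LYP-D3(BJ)/def2-SVP in the gas phase stands at 5.5 kcal/mol above the minimum at the reactant end of the path; H6-O5 is 1.93 Å long (bond order 0.07), H6-C6 is 1.11 Å long (0.84).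

Keep an eye on H6 and turn to the energy. How high is the barrier? The climb comes out as a barrier of 17.0 kcal/mol above the minimum at the reactant end of the path, in electronic energy at B3LYP-D3(BJ)/def2-SVP in the gas phase. Beside it stands a barrier of 18.0 kcal/mol above the minimum at the reactant end of the path, in electronic energy at ωB97M-V/def2-TZVP//B3LYP-D3(BJ)/def2-SVP in the gas phase.

Where does the transition state lie? 32% of the stretch of the path in which the bonds change lies before the transition state.

A position along the stretch is one measure, and a sceptic asks for a second. Judged by bond order, where does the transition state stand? The two forming and breaking bonds have made 45% of their change in bond order at the transition state, on average: by that measure (under 40% early, over 60% late) it is central; where it lies on the way, in per cent of the stretch, is another measure.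

Back to the atoms. At the transition state, how long are H6-O5 and H6-C6? In the calculation, 32% into the stretch of the path in which the bonds change, the electronic energy at B3LYP-D3(BJ)/def2-SVP in the gas phase stands at 17.0 kcal/mol above the minimum at the reactant end of the path; H6-O5 is 1.34 Å long (bond order 0.39), H6-C6 is 1.35 Å long (0.48).

By the calculation, at 32% of that stretch the path is not yet at its end: the energy there lies 32.0 kcal/mol above the minimum at the product end of the path. The calculation gives a reaction energy of -15.0 kcal/mol between the minima at the two ends of the path, in electronic energy at B3LYP-D3(BJ)/def2-SVP in the gas phase.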